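Look at the groups around the reacting atoms in this reaction: `C[C@@]1([N+](=O)[O-])C[C@@H:8]2[C:9](=O)[O:6][C@H:4]1[CH:2]=[CH:7]2>>O=[C:9]=[O:6].C[C@@]1([N+](=O)[O-])C[CH:8]=[CH:7][CH:2]=[CH:4]1`. C9 is the carbonyl carbon of a cyclic ester, O6 is that ester's ring oxygen, and C4 and C8 are the two bridgehead carbons that the ester bridge links, each bearing one hydrogen. The step drawn here, read from left to right, is a retro-Diels-Alder loss of carbon dioxide from the bicyclic adduct of a 2-pyrone and an alkene. What stands next to those bridgeheads? C4 is bonded to a quaternary carbon that carries a methyl group and a nitro group, and C8 is bonded to a methylene group. C2 and C7 form the alkene bridge, with C2 on C4 and C7 on C8. And the product side? One molecule is carbon dioxide, `O=[C:9]=[O:6]`, made up of C9, O6 and the carbonyl oxygen. The other is `C[C@]1([N+](=O)[O-])[CH:4]=[CH:2][CH:7]=[CH:8]C1`, a six-membered carbon ring with two double bonds. Which bonds are gone? C8-C9 breaks and C4-O6 breaks, and these are the two bonds that tie the ester bridge to the rest of the bicycle. Which bonds are new? No pair of atoms gains a bond it lacked. Bonds already present change their order instead: C8-C7 rises to a double bond, C2-C4 rises to a double bond, O6-C9 rises to a double bond, and C7-C2 drops to a single bond. Energies, geometries and harmonic frequencies alike come from B3LYP-D3(BJ)/def2-SVP, gas phase; a reaction energy here is the product side's energy less the reactant side's, taken between the separate, relaxed molecules of the two sides; in this class one molecule becomes two; 298.15 K, every species an ideal gas at 1 atm. A correction of -15.6 kcal/mol leads from this step's reaction energy of -5.8 kcal/mol in electronic energy to -21.4 kcal/mol in free energy. By itself the entropy term is -13.2 kcal/mol: each of the two products has translation and rotation of its own, where the one reactant had a single share; the rest of the correction, -2.4 kcal/mol, is zero-point energy and thermal enthalpy. For the 8,144 computed steps of whatever class in which one molecule becomes two, the largest with 24 non-hydrogen atoms, around a median of -15.1 kcal/mol, four in five of the corrections lie from -17.1 kcal/mol to -13.3 kcal/mol; where no class is known, take 15.1 kcal/mol off the electronic reaction energy and keep a margin of 2.0 kcal/mol. That margin comes from the steps counted, most of which lose a small molecule, and does not hold for every class: many steps that split a molecule take off about 18 kcal/mol. Among 384 counted steps of this class the median correction is -15.2 kcal/mol; -15.6 kcal/mol to -14.8 kcal/mol holds four in five; this step lies at the lower end of that range. With the class known, take 15.2 kcal/mol off a further step's electronic reaction energy to get the one in free energy, with a margin of 0.4 kcal/mol, as far as that range reaches from the median; it is the correction's spread that the margin measures: how accurate the reaction energy is at this level is another matter. On this step, by the count of molecules alone, -5.8 kcal/mol less 15.1 kcal/mol gives -20.9 kcal/mol, 0.5 kcal/mol from the computed -21.4 kcal/mol: inside the count's margin of 2.0 kcal/mol. Worked with the class's median, -5.8 kcal/mol less 15.2 kcal/mol comes to -21.0 kcal/mol, 0.4 kcal/mol from the computed -21.4 kcal/mol, inside the class's margin of 0.4 kcal/mol; on this step the class's rule is the closer of the two.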